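`C/[CH:2]=[N+:7](/C)[O-:3].FC(F)[C:9]#[CH:8]`

The bonds to make are C2-C9 and O3-C8, in this reaction: `C/[CH:2]=[N+:7](/C)[O-:3].FC(F)[C:9]#[CH:8]>>C[C@H:2]1[N:7](C)[O:3][CH:8]=[C:9]1C(F)F`. As drawn, from left to right, this step is a 1,3-dipolar cycloaddition of a nitrone to an alkyne. On the left stand two small molecules. In the nitrone, C2 carries a methyl group and one hydrogen and is double-bonded to N7; N7 carries a second methyl group and the formal positive charge, and O3, attached to N7, carries the formal negative charge. In the alkyne, a triple bond joins C8 and C9: C8 is the terminal carbon with one hydrogen, and C9 holds the difluoromethyl group. On the right stands one neutral molecule, a five-membered ring that runs C2, N7, O3, C8, C9 and back to C2. C2-C9 ties the nitrone carbon to the alkyne carbon with the difluoromethyl group, and O3-C8 ties the nitrone oxygen to the terminal alkyne carbon. No atom leaves, and no bond is drawn as broken outright: C2-N7 drops to a single bond, and C9-C8 goes from triple to double, the one double bond of the ring. The formal charges on N7 and O3 are gone. C2 is a stereocentre in the product as drawn. Electronic energies in the gas phase are used throughout; only the level of the energy changes: the geometries are those of B3LYP-D3(BJ)/def2-SVP; by reaction energy is meant the difference between the separate, relaxed molecules of the two sides. From M06-2X/def2-TZVP to ωB97M-V/def2-TZVP this step's reaction energy goes from -52.3 kcal/mol to -54.8 kcal/mol: a shift of -2.5 kcal/mol. In this class, with 416 steps counted, the shift has a median of -2.8 kcal/mol, eight of ten from -3.7 kcal/mol to -1.9 kcal/mol; among those counted, this step lies inside that span. For a further step in this class, the estimate of the reaction energy at ωB97M-V/def2-TZVP is the value at M06-2X/def2-TZVP less 2.8 kcal/mol, usually to within 0.9 kcal/mol, that span's farthest reach from its median; the margin tells how well the one level can stand in for the other in this class, not how accurate either is. Worked on this step, -52.3 kcal/mol less 2.8 kcal/mol makes -55.1 kcal/mol, against -54.8 kcal/mol at ωB97M-V/def2-TZVP, 0.3 kcal/mol away, inside the margin.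

How often such an estimate holds was counted on some computed cases of the class; for further cases it may hold less often.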